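`C[SiH:8](C)[CH2:4]/[CH:2]=[CH:9]/c1cccc(C#N)c1`

Take Si8-C9, the bond to be made, and Si8-C4, the bond to be broken, and find their atoms in the reaction as drawn: `C[SiH:8](C)[CH2:4]/[CH:2]=[CH:9]/c1cccc(C#N)c1>>C[SiH:8](C)[C@@H:9](c1cccc(C#N)c1)[CH:2]=[CH2:4]`. The step drawn here, read from left to right, is a 1,3-silyl shift of an allylsilane.

What is the starting molecule? It is an open chain with a silicon atom at one end and a benzene ring at the other. Si8 carries two methyl groups, one hydrogen and the methylene carbon C4. C4 is joined by a single bond to C2, and C2 by a double bond to C9. Each of C2 and C9 bears one hydrogen. That double bond is drawn trans: C4 on C2 and the benzene ring on C9 stand on opposite sides of it. Where is the cyano group? It stands on the benzene ring, meta to the ring carbon that bears C9, with one ring carbon between the two.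

Which atoms take part in the change? You need four: Si8, C4, C2 and C9. In the reactant, C9 lies two bonds along the chain from C4. Si8-C4 breaks, and Si8-C9 forms. C4-C2 rises to a double bond, and C2-C9 drops to a single bond. The two methyl groups and the hydrogen on Si8 stay where they are, and so do the benzene ring and its cyano group.

What is new in the product? C9 now bears Si8, the benzene ring, one hydrogen and C2, and it is drawn as a stereocentre. C4 is now a methylene end, double-bonded to C2.

On geometries from B3LYP-D3(BJ)/def2-SVP throughout: electronic energies in the gas phase, with barriers from the reactant at its lowest located minimum. Between M06-2X/def2-TZVP and ωB97M-V/def2-TZVP this step's barrier moves by +1.8 kcal/mol: from 45.2 kcal/mol to 47.0 kcal/mol. Eight of ten of the 138 steps of its class computed alike show a move between +1.1 kcal/mol and +2.0 kcal/mol, with a median of +1.5 kcal/mol: this step lies inside that span. In eight of ten or more of these steps the class's median, added to the barrier at M06-2X/def2-TZVP, gave the barrier at ωB97M-V/def2-TZVP to within 0.5 kcal/mol: on a next step of the class computed alike allow for that much. On this step itself 45.2 kcal/mol with the median added gives 46.7 kcal/mol, 0.3 kcal/mol from the 47.0 kcal/mol at ωB97M-V/def2-TZVP: within that allowance; without the median added the miss is 1.8 kcal/mol; this step is itself among the 138 steps counted.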